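What has to be known first is what stands on the reacting atoms. The step as drawn is `C=C[N:1]=[N+:5]=[N-:7].CC(C)[C:9]1=[CH:6]CCC1>>C=C[N:1]1[N:5]=[N:7][C@@H:6]2CCC[C@:9]12C(C)C`. N1 carries the vinyl group. N5 stands in the middle of the azide chain, and N7 at its free end. C9 bears the isopropyl group, and its neighbour C6 bears one hydrogen. The two carbons of the double bond belong to a five-membered ring. Two bonds form, N1-C9 and N7-C6. The product holds a new five-membered ring of three nitrogens and two carbons, fused to the old one.

The step drawn here, read from left to right, is a 1,3-dipolar cycloaddition of an azide to an alkene.

What would this cost, going by the structures alone? The forecaster reasoned that the linear azide would have to distort and that the alkene carbons would have to pyramidalize before the new bonds settled. It argued that closing N1-C9 would build a quaternary centre at C9 and that this would raise the barrier beyond that of a monosubstituted alkene. As for the overall energy, the forecaster reasoned that trading two pi bonds for two sigma bonds would release energy. It judged that the quaternary centre and the ring junction would give some of that energy back.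

Any number needs a convention before it can be trusted. The level is ωB97M-V/def2-TZVP//B3LYP-D3(BJ)/def2-SVP in the gas phase, the energies are given in electronic energy and a barrier is counted from the separated molecules, unless something else is named. How high, then, is the saddle point? The calculation places it at a barrier of 17.6 kcal/mol above the separated molecules, in electronic energy at ωB97M-V/def2-TZVP//B3LYP-D3(BJ)/def2-SVP in the gas phase. Concerning that climb, the blind forecast of 26.0 kcal/mol for the barrier in electronic energy above the separated molecules at ωB97M-V/def2-TZVP//B3LYP-D3(BJ)/def2-SVP in the gas phase proved 8.4 kcal/mol too high.

A bare electronic energy leaves out the vibrations, so what do they add? Next comes a barrier of 18.5 kcal/mol above the separated molecules, in electronic energy with zero-point energy at ωB97M-V/def2-TZVP//B3LYP-D3(BJ)/def2-SVP in the gas phase. Beside it stands a barrier of 18.0 kcal/mol above the separated molecules, in enthalpy at ωB97M-V/def2-TZVP//B3LYP-D3(BJ)/def2-SVP in the gas phase. The sceptic's next question is what free energy adds. It brings a barrier of 31.4 kcal/mol above the separated molecules, in free energy (harmonic, 1 atm) at ωB97M-V/def2-TZVP//B3LYP-D3(BJ)/def2-SVP in the gas phase. Treating the low modes separately yields a barrier of 32.1 kcal/mol above the separated molecules, in free energy (low modes after Grimme, 1 atm) at ωB97M-V/def2-TZVP//B3LYP-D3(BJ)/def2-SVP in the gas phase. The standard state of a free energy for dissolved molecules is the reference concentration at which each of them is counted, a molar concentration in place of a gas pressure. Referred to that state, the step shows a barrier of 29.5 kcal/mol above the separated molecules, in free energy (harmonic, 1 M) at ωB97M-V/def2-TZVP//B3LYP-D3(BJ)/def2-SVP in the gas phase. With the low modes treated too, it shows a barrier of 30.2 kcal/mol above the separated molecules, in free energy (low modes after Grimme, 1 M) at ωB97M-V/def2-TZVP//B3LYP-D3(BJ)/def2-SVP in the gas phase.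

From where should the count begin? Another start gives a barrier of 22.5 kcal/mol above the complex of the two partners, in electronic energy at ωB97M-V/def2-TZVP//B3LYP-D3(BJ)/def2-SVP in the gas phase. The same zero gives a barrier of 26.2 kcal/mol above the complex of the two partners, in free energy (harmonic, 1 M) at ωB97M-V/def2-TZVP//B3LYP-D3(BJ)/def2-SVP in the gas phase. Counted from the complex of the two partners the barrier in electronic energy at B3LYP-D3(BJ)/def2-SVP in the gas phase is 6.4 kcal/mol higher than counted from the separated molecules. One caution: in a basis of this size each partner borrows the other's basis functions once the two are close, which lowers the complex and the transition state by a few kcal/mol against the separated molecules (basis-set superposition).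

Where does the step lead? The step shows a reaction energy of -25.2 kcal/mol between the minima at the two ends of the path, in electronic energy at B3LYP-D3(BJ)/def2-SVP in the gas phase. The path yields a reaction energy of -29.6 kcal/mol between the minima at the two ends of the path, in electronic energy at ωB97M-V/def2-TZVP//B3LYP-D3(BJ)/def2-SVP in the gas phase. The calculation has a reaction energy of -34.5 kcal/mol between the separate, relaxed molecules of the two sides, in electronic energy at ωB97M-V/def2-TZVP//B3LYP-D3(BJ)/def2-SVP in the gas phase. On the energy of the whole step, the blind forecast of -28.0 kcal/mol for the reaction energy in electronic energy between the separate, relaxed molecules of the two sides at ωB97M-V/def2-TZVP//B3LYP-D3(BJ)/def2-SVP in the gas phase proved 6.5 kcal/mol too high.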